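Each of the two molecules here carries an amide carbonyl on a carbon that reacts: `CN(C)C(=O)[CH:5]=[N+:1]=[N-:9].NC(=O)[CH:7]=[CH2:4]>>CN(C)C(=O)[C@@H:5]1[N:1]=[N:9][CH2:4][C@H:7]1C(N)=O`. The step drawn here, read from left to right, is a 1,3-dipolar cycloaddition of a diazo compound to an alkene.

On the left stands the diazo compound `CN(C)C(=O)[CH:5]=[N+:1]=[N-:9]`. Its carbon C5 bears one hydrogen and the carbonyl of a dimethylamide group, and it is drawn double-bonded to N1. N1 carries the formal plus charge and is double-bonded in turn to the terminal nitrogen N9, which carries the formal minus charge. The alkene `NC(=O)[CH:7]=[CH2:4]` has two different ends. C7 bears one hydrogen and the carbonyl of a primary amide group, whose nitrogen has two hydrogens. C4 is a methylene end with two hydrogens and no other group.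

Two bonds form. C5-C7 forms between the substituted carbon of the diazo compound and the amide-bearing carbon of the alkene, and N9-C4 forms between the terminal nitrogen and the methylene end. C5-N1 drops to a single bond, and C7-C4 drops to a single bond. N1-N9 is drawn as a double bond on both sides of the arrow. No bond breaks and no atom leaves, and the two molecules become one.

The product `CN(C)C(=O)[C@@H:5]1[N:1]=[N:9][CH2:4][C@H:7]1C(N)=O` has a new five-membered ring made of C5, N1, N9, C4 and C7. N1 and N9 are neutral in it, and C5 and C7 are stereocentres, each bearing one hydrogen and its amide group. The two amide groups stand on neighbouring ring carbons.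

Barriers from the separated molecules, in electronic energy, in the gas phase, on geometries optimised at B3LYP-D3(BJ)/def2-SVP. The barrier of this step: 8.0 kcal/mol at B3LYP-D3(BJ)/def2-SVP; 12.5 kcal/mol at B3LYP-D3(BJ)/def2-TZVP; the move, +4.5 kcal/mol. Among the 633 steps of its class computed alike the median move is +2.9 kcal/mol; between +2.1 kcal/mol and +4.3 kcal/mol lie eight of ten: this step lies over the upper end of that span. What to allow for on a next step of this class computed alike: 1.4 kcal/mol around the barrier at B3LYP-D3(BJ)/def2-SVP with the class's median added, as in eight of ten or more of these steps. Tried on this step: 10.9 kcal/mol expected, 12.5 kcal/mol found at B3LYP-D3(BJ)/def2-TZVP: off by 1.6 kcal/mol, outside the allowance.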